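The bonds change in one ring: `COC[C@@H:4]1[CH:7]=[CH:9][CH2:5][S@@:6](=O)[O:8]1>>COC/[CH:4]=[CH:7]/[CH:9]=[CH2:5].O=[S:6]=[O:8]`. The step drawn here, read from left to right, is a retro-hetero-Diels-Alder loss of sulfur dioxide from a sultine to a diene. The reactant `COC[C@@H:4]1[CH:7]=[CH:9][CH2:5][S@@:6](=O)[O:8]1` is a ring of six atoms, running C4, C7, C9, C5, S6, O8 and back to C4. Its one carbon-carbon double bond joins C7 and C9. C4 carries one hydrogen and a methoxymethyl side chain, and is bonded to the ring oxygen O8 and to the alkene carbon C7. C5 is a methylene group between the alkene carbon C9 and the sulfur. S6 is bonded to C5 and O8 and carries a further oxygen outside the ring as a double bond. C4 and S6 are both stereocentres as drawn. At the saddle point the reacting atoms form a ring of six atoms, and the shape is exo. Two ring bonds break: C5-S6 and C4-O8. The organic product is the open chain `[CH2:5]=[CH:9]/[CH:7]=[CH:4]/COC`: C4-C7, drawn trans, and C5-C9 are its new double bonds, C7-C9 drops to a single bond, and C5 is now a methylene end. The sulfur leaves as `O=[S:6]=[O:8]`, in which O8-S6 rises to a double bond. In this class one molecule passes through the saddle point; its barriers here are measured from the reactant at its lowest located minimum, at B3LYP-D3(BJ)/def2-SVP, on that level's own geometries and harmonic frequencies, the gas ideal at 1 atm, 298.15 K. The Gibbs free energy of activation is the electronic barrier plus the changes in zero-point energy and thermal enthalpy, plus the entropy term, which is minus the temperature times the change in entropy. -1.9 kcal/mol: that is the correction of this step, whose barrier is 19.0 kcal/mol in electronic energy and 17.1 kcal/mol in free energy. One molecule keeps its translation and nearly all its rotation: the entropy term alone comes to -0.3 kcal/mol. The class is counted over 324 steps: their median correction is -1.9 kcal/mol, and four in five of them fall between -2.3 kcal/mol and -1.2 kcal/mol; the step told here lies inside that range. With only the electronic barrier of a further step in hand: take off 1.9 kcal/mol, keep 0.7 kcal/mol as margin; at least four of five counted steps lay inside. Here: 19.0 kcal/mol less 1.9 kcal/mol leaves 17.1 kcal/mol, against 17.1 kcal/mol computed: 0.0 kcal/mol apart, inside the margin.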